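`[H]/[N:4]=[C:6](N)\[C:7](C)=[CH:1]\C`

The ring in which the bonds change consists, at the saddle point, of four reacting atoms, C1, N4, C6 and C7, in the step `[H]/[N:4]=[C:6](N)\[C:7](C)=[CH:1]\C>>C[CH:1]1[NH:4][C:6](N)=[C:7]1C`. This step is classed by the bonds that change in it: a carbon-nitrogen bond forms, a carbon-carbon single bond becomes a double bond, a carbon-carbon double bond becomes a single bond and a carbon-nitrogen double bond becomes a single bond; the other members are steps that start from one molecule, taken from a public data set and computed anew, that share this pattern. Of a structure only the changing bonds, and which of them have an atom in common, decide on membership; 9 non-hydrogen atoms is the largest member's size. The reactant is an open chain with its four reacting atoms in the sequence N4, C6, C7, C1. N4 is an imine nitrogen that bears one hydrogen and is double-bonded to C6. C6 bears an amino group and is joined by a single bond to C7. C7 bears a methyl group and is double-bonded to C1, which bears one hydrogen and a methyl group. N4 and C1 stand at the two ends of this chain, with no bond between them. In the step, C1-N4 forms, joining those ends. C7-C1 drops to a single bond, C6-N4 drops to a single bond, and C6-C7 rises to a double bond. The product is a four-membered ring of three carbons and one nitrogen. Its new double bond is C6-C7, and N4 is an amine nitrogen bonded to C1 and C6. In this class one molecule passes through the saddle point; its barriers here are measured from the minimum at the reactant end of the path, at B3LYP-D3(BJ)/def2-SVP, gas phase, on that level's own geometries and harmonic frequencies. To the electronic barrier is added the change in zero-point energy, the energy that a molecule's vibrations keep even at absolute zero. This step's barrier goes from 53.1 kcal/mol in electronic energy to 51.4 kcal/mol with zero-point energy: by -1.7 kcal/mol. Counted over 212 of the class's steps, the correction has a median of -1.3 kcal/mol; the middle four fifths reach from -2.0 kcal/mol to -0.8 kcal/mol; the step told here lies inside that range. Taking 1.3 kcal/mol off the electronic barrier of each of these steps gave the one with zero-point energy to within 0.7 kcal/mol in at least four cases in five: the margin to keep. The rule's answer for this step is 51.8 kcal/mol, the calculated barrier 51.4 kcal/mol; they part by 0.4 kcal/mol: inside the margin.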